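Notes on one step. Starting from what sits on the reacting atoms in `c1coc(/[CH:7]=[CH:6]/[CH:9]=[CH2:8])c1.CO/[CH:4]=[CH:3]/C#N>>CO[C@H:4]1[C@@H:7](c2ccco2)[CH:6]=[CH:9][CH2:8][C@@H:3]1C#N`: C7 carries a furan ring, C8 is a methylene end, and C6 and C9 between them hold only hydrogen. On the other partner, C3 carries the cyano group and C4 the methoxy group.

As drawn, from left to right, this step is a Diels-Alder reaction.

Reading the drawing, two bonds form, C8-C3 and C7-C4. C9-C6 rises to a double bond, while C8-C9, C6-C7 and C3-C4 each drop to a single bond. The product has a six-membered carbon ring, with the furan-bearing carbon next to the methoxy-bearing carbon and the cyano-bearing carbon next to the new methylene. The saddle point I am looking at is the exo one, with cyano as the reference group, and its reacting atoms form a ring of six atoms.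

The saddle point and the minima on both sides were optimised at B3LYP-D3(BJ)/def2-SVP; every other level is a single point on those geometries. How high is the barrier at each level? And how far does each number sit from the one at the geometry's own level?

For the energies, here the level is B3LYP-D3(BJ)/def2-SVP in the gas phase, energies are told in electronic energy and a barrier is measured from the separated molecules, save where something else is named. The starting number is a 21.5 kcal/mol barrier at B3LYP-D3(BJ)/def2-SVP in the gas phase, in electronic energy, above the separated molecules. The first single point brings a 33.4 kcal/mol barrier at B3LYP/def2-SVP//B3LYP-D3(BJ)/def2-SVP in the gas phase, in electronic energy, above the separated molecules. Changing the functional and keeping the basis set, the calculation has a 19.3 kcal/mol barrier at PBE0-D3(BJ)/def2-SVP//B3LYP-D3(BJ)/def2-SVP in the gas phase, in electronic energy, above the separated molecules. With a new basis set as well, there is a 26.4 kcal/mol barrier at ωB97X-D/6-311+G(d,p)//B3LYP-D3(BJ)/def2-SVP in the gas phase, in electronic energy, above the separated molecules.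

Now the reaction energies, in the same order. The geometry's own level has a reaction energy of -31.2 kcal/mol at B3LYP-D3(BJ)/def2-SVP in the gas phase, in electronic energy, between the separate, relaxed molecules of the two sides. Next comes a reaction energy of -20.6 kcal/mol at B3LYP/def2-SVP//B3LYP-D3(BJ)/def2-SVP in the gas phase, in electronic energy, between the separate, relaxed molecules of the two sides. The third entry is a reaction energy of -40.8 kcal/mol at PBE0-D3(BJ)/def2-SVP//B3LYP-D3(BJ)/def2-SVP in the gas phase, in electronic energy, between the separate, relaxed molecules of the two sides. Closing the row, the calculation has a reaction energy of -36.6 kcal/mol at ωB97X-D/6-311+G(d,p)//B3LYP-D3(BJ)/def2-SVP in the gas phase, in electronic energy, between the separate, relaxed molecules of the two sides.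

Back to the barrier, for the shifts against the starting number. Taking the levels in the same order, set against B3LYP-D3(BJ)/def2-SVP, B3LYP/def2-SVP//B3LYP-D3(BJ)/def2-SVP raises the barrier, counted from the separated molecules, by 11.9 kcal/mol; both barriers are in electronic energy in the gas phase. Next in line, set against B3LYP-D3(BJ)/def2-SVP, PBE0-D3(BJ)/def2-SVP//B3LYP-D3(BJ)/def2-SVP lowers the barrier, counted from the separated molecules, by 2.2 kcal/mol; both barriers are in electronic energy in the gas phase. Finally, set against B3LYP-D3(BJ)/def2-SVP, ωB97X-D/6-311+G(d,p)//B3LYP-D3(BJ)/def2-SVP raises the barrier, counted from the separated molecules, by 4.9 kcal/mol; both barriers are in electronic energy in the gas phase.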